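`C/[N:5]=[CH:7]/[CH:9]=[C:8](/c1cccc([N+](=O)[O-])c1)[CH3:1]>>C[NH:5]/[CH:7]=[CH:9]\[C:8](c1cccc([N+](=O)[O-])c1)=[CH2:1]`

`C[Si](C)(C)O/[C:8](=[CH:9]/[CH:7]=[N:5]/C)[CH3:1]>>C[Si](C)(C)O[C:8](/[CH:9]=[CH:7]\[NH:5]C)=[CH2:1]`

Read from left to right, both reactions drawn here are of one class: each is a [1,5] sigmatropic shift of hydrogen from a methyl group, cis to the imine carbon and facing the lone pair of nitrogen, to the nitrogen of a 1-azadiene, giving a dienamine.

One group separates the two structures: C8 of the 3-nitrophenyl member bears a 3-nitrophenyl ring, and C8 of the trimethylsiloxy member bears a trimethylsiloxy group. Each starting material is an open chain running N5, C7, C9, C8, with a double bond between N5 and C7 and another between C9 and C8. N5 carries a methyl group, C7 and C9 carry one hydrogen each, and C8 carries the methyl carbon C1 and the varied group. In both members the H1-N5 bond forms and the H1-C1 bond breaks, so H1 passes from C1 to N5. Along the chain, C1-C8 rises to a double bond, C8-C9 drops to a single bond, C9-C7 rises to a double bond, and C7-N5 drops to a single bond. The varied group sits on C8, which keeps its bonds to C1 and C9 and stands right next to C1, the carbon that gives up H1. In the 3-nitrophenyl member a ring carbon is bonded to C8, and the nitro group stands at the meta position of that ring. In the trimethylsiloxy member an oxygen is bonded to C8, and that oxygen carries the silicon with its three methyl groups. The products are dienamines: N5 bears the former H1 and its methyl group, C7 and C9 are joined by a double bond, and C1 is a methylene end on C8.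

The energies at both levels rest on the geometries optimised at B3LYP-D3(BJ)/def2-SVP; gaps of 1.0 kcal/mol or less are left uncalled; the zero of both barriers is the reactant at its lowest located minimum; electronic energy and the gas phase apply to every barrier here.

The 3-nitrophenyl member's barrier stands at 24.8 kcal/mol and the trimethylsiloxy member's at 25.9 kcal/mol at B3LYP/def2-SVP, a gap of 1.1 kcal/mol with the 3-nitrophenyl member as the lower.

For the 3-nitrophenyl member the barrier at B3LYP-D3(BJ)/def2-SVP is 24.2 kcal/mol, for the trimethylsiloxy member it is 25.0 kcal/mol; at 0.8 kcal/mol apart the two are too close to call.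

The barriers move by -0.6 kcal/mol for the 3-nitrophenyl member and by -0.9 kcal/mol for the trimethylsiloxy member between B3LYP/def2-SVP and B3LYP-D3(BJ)/def2-SVP: the gap (the trimethylsiloxy member's barrier less the 3-nitrophenyl member's) goes from +1.1 kcal/mol to +0.8 kcal/mol and so moves by 0.3 kcal/mol.

With 163 pairs of 135 reactions of this class counted, 0.6 kcal/mol is the median size of a barrier's move and 0.2 kcal/mol that of a gap's; eight of ten gaps move by 0.5 kcal/mol or less; the order that is called at B3LYP/def2-SVP, in 98 pairs, stands at B3LYP-D3(BJ)/def2-SVP in 89, is turned round in none and is too close to call in 9; this pair is one of those counted.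

If a further pair of this class is in question, take the gap at B3LYP/def2-SVP as the estimate of the gap at B3LYP-D3(BJ)/def2-SVP, usually to within 0.5 kcal/mol; the barriers themselves move at least twice as far: 0.6 kcal/mol in the median against 0.2 kcal/mol; the 0.5 kcal/mol comes from the spread of the gaps' moves and says nothing of the error of either level.

The gap of this pair moves by 0.3 kcal/mol, which lies within the 0.5 kcal/mol that covers eight cases of ten; and the order that is called at B3LYP/def2-SVP cannot be called at B3LYP-D3(BJ)/def2-SVP.

How often such an estimate holds was counted on some computed cases of the class; for further cases it may hold less often.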